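The groups at the reacting atoms can be read off the drawn step `[CH3:8][OH:7].C[C@@H](c1ccccc1Cl)[CH:9]=[O:3]>>[CH2:8]=[O:7].C[C@@H](c1ccccc1Cl)[CH2:9][OH:3]`. On the left, C8 is the carbon of methanol and bears three hydrogens, H8 among them, and the hydroxyl oxygen O7, which carries H7. C9 is the carbonyl carbon of an aldehyde: it bears one hydrogen, the doubly bonded O3 and a saturated carbon. That neighbouring carbon is a stereocentre with a methyl group, a hydrogen and a benzene ring, and the ring has a chlorine atom on the carbon adjacent to the point of attachment. The step drawn here, read from left to right, is an uncatalysed transfer of two hydrogens from an alcohol to a carbonyl group.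

Two bonds break in the methanol molecule: H8-C8 at the carbon and O7-H7 at the oxygen. Two bonds form in the aldehyde molecule: H8-C9 is a new bond at the carbonyl carbon, and H7-O3 is a new bond at the carbonyl oxygen. H8 passes from carbon to carbon, and H7 passes from oxygen to oxygen. Each oxygen stays bonded to its own carbon: C8-O7 rises to a double bond, and C9-O3 drops to a single bond. No carbon-carbon bond forms or breaks, and the bonds at the stereocentre and in the chlorinated ring remain as drawn. On the right stand formaldehyde, whose C8 now bears two hydrogens and the doubly bonded O7, and a primary alcohol, whose C9 now bears two hydrogens, the former H8 among them, and the hydroxyl oxygen O3 with the former H7.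

In this class two molecules meet at the saddle point; level, geometries and harmonic frequencies: B3LYP-D3(BJ)/def2-SVP; ideal gases, 298.15 K, 1 atm each; barriers count from the separated molecules. A Gibbs free energy of activation adds to the electronic barrier the changes in zero-point energy, thermal enthalpy and, times minus the temperature, entropy. The barrier goes from 20.4 kcal/mol in electronic energy to 30.4 kcal/mol in free energy: by +10.0 kcal/mol. Two molecules become one unit at the saddle point, so free motion turns into vibration: the entropy term alone comes to +13.3 kcal/mol. Over 91 counted reactions of the class: a median of +9.7 kcal/mol, +8.9 kcal/mol to +10.4 kcal/mol for four in five; here it lies inside that range. Among these reactions a correction of +9.7 kcal/mol brought the electronic barrier to the one in free energy, within a margin of 0.8 kcal/mol, in at least four cases in five. This reaction's own sum, 30.1 kcal/mol, misses the computed 30.4 kcal/mol by 0.3 kcal/mol: inside the margin. B3LYP-D3(BJ)/def2-SVP puts this step's electronic barrier too low: on the same geometries ωB97M-V/def2-TZVP gives 29.8 kcal/mol.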